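Student: When the four-membered ring of `O=C1CC(=O)N1O` splits into two pieces, where along the path do the ring bonds let go, and how high is the climb?

Tutor: Start with what the drawing tells you. With labels the molecule is `O=[C:6]1[N:4](O)[C:2](=O)[CH2:9]1`. The ring has four members: C6, N4, C2 and C9. C6 and C2 each carry a carbonyl oxygen, N4 carries a hydroxyl group, and C9 is a methylene carbon that sits between the two carbonyl carbons. The products are `[CH2:9]=[C:6]=O`, built from C6 and C9, and `O=[C:2]=[N:4]O`, built from C2 and N4. To get there, C9-C2 breaks and N4-C6 breaks. The two ring bonds that stay, C9-C6 and N4-C2, are drawn single in the ring and double in the products.

Someone who saw only these structures made a forecast. The forecaster reasoned that N4-C6 is an amide-type bond stiffened by donation from the nitrogen lone pair into the neighbouring carbonyl group, and that it should be the stronger of the two. The forecaster thought that stretching C9-C2 would give C9 enolate-like character beside the C6 carbonyl group, and that C2 would take on cationic character which the lone pair on N4 could spread out. Stretching N4-C6 was expected to leave negative charge on the hydroxyl-bearing nitrogen and an acylium-like centre at C6, which the forecaster judged less favourable. C9-C2 was therefore expected to change before N4-C6. The forecaster argued that two sigma bonds would have to be cleaved with only partial compensation from the new pi systems, so the barrier was expected to be high. The transition state was expected to be central. The forecaster pictured a path in two stages, with the carbon-carbon cleavage expected to be complete while the amide bond still stood.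

Now walk the computed path from the reactant end. Two conventions come before anything else: what follows is electronic energy at B3LYP-D3(BJ)/def2-SVP in the gas phase wherever nothing else is named, with each barrier counted from the minimum at the reactant end of the path, and by bond order is meant the Wiberg bond order in the IAO basis. Look at the two breaking bonds side by side near the start of the stretch: 24% into the stretch of the path in which the bonds change, the electronic energy at B3LYP-D3(BJ)/def2-SVP in the gas phase stands at 28.4 kcal/mol above the minimum at the reactant end of the path; C9-C2 is 1.54 Å long (bond order 0.89), N4-C6 is 1.79 Å long (0.66). On the sequence of the two bonds, the blind forecast that C9-C2 would change before N4-C6 along the path does not hold: along the path N4-C6 changes before C9-C2.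

Next, ask where the top of the profile lies. In the calculation, the transition state lies at 75% of the stretch of the path in which the bonds change. Regarding its position, the blind forecast that the transition state would be central does not hold: judged by how far the bond changes have come, the transition state is late. The climb to that point comes out as a 49.7 kcal/mol barrier in electronic energy above the minimum at the reactant end of the path at B3LYP-D3(BJ)/def2-SVP in the gas phase. On the same geometries the second level yields a 48.9 kcal/mol barrier in electronic energy above the minimum at the reactant end of the path at ωB97M-V/def2-TZVP//B3LYP-D3(BJ)/def2-SVP in the gas phase. As for the height, the blind forecast of 42.0 kcal/mol for the barrier in electronic energy above the minimum at the reactant end of the path at B3LYP-D3(BJ)/def2-SVP in the gas phase lies 7.7 kcal/mol under the calculated value.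

Then look at the same two distances at the product end of the stretch, where the two fragments are taking their leave of each other: 99% into the stretch of the path in which the bonds change, the electronic energy at B3LYP-D3(BJ)/def2-SVP in the gas phase stands at 44.2 kcal/mol above the minimum at the reactant end of the path; C9-C2 is 2.46 Å long (bond order 0.10), N4-C6 is 2.75 Å long (0.01). The blind forecast that the path would run in two stages does not hold: the path runs in one stage.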